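In `N#C[C:7]([CH:4]=[CH2:8])=[CH2:2].CN(C)C(=O)[C:5]#[CH:1]>>CN(C)C(=O)[C:5]1=[CH:1][CH2:2][C:7](C#N)=[CH:4][CH2:8]1`, the cyano group sits on C7, which is bonded to C2 and to C4, and the dimethylamide group sits on C5, one carbon of the alkyne; C1, the other alkyne carbon, carries a hydrogen. C2 and C8 are the two methylene ends of `[CH2:8]=[CH:4][C:7](=[CH2:2])C#N`, with C7 next to C2 and C4 next to C8. Two bonds form, C8-C5 and C2-C1, which places the amide-bearing carbon C5 beside the methylene C8 and the hydrogen-bearing C1 beside the methylene C2. In the product `CN(C)C(=O)[C:5]1=[CH:1][CH2:2][C:7](C#N)=[CH:4][CH2:8]1` a six-membered ring is closed, C4-C7 rises to a double bond, C8-C4 and C7-C2 drop to single bonds, and C5-C1 drops to a double bond. At the saddle point the reacting atoms form a ring of six atoms. As drawn, from left to right, this step is a Diels-Alder reaction with an alkyne as the dienophile. Turning an acyl group about its bond to the alkyne carbon can give more than one saddle point, and only one of them is given here, so its barrier is not shown to be the lowest; a check of eight reactions of amide, aldehyde, trifluoromethyl ketone and diester alkynes (b3lyp-d3bj with def2-svp, up to five starts each) found two to four, the two lowest about the same in height on six, close on two. The saddle point and the minima on both sides were optimised at B3LYP-D3(BJ)/def2-SVP, in the gas phase; every other level is a single point on those structures. How high does the saddle point stand at the level of its own geometry, and what is the reaction energy there? What do the other levels give for these structures, and how far do their barriers differ from the first? Unless something else is named, barriers are counted from the separated molecules and given in electronic energy, in the gas phase, at B3LYP-D3(BJ)/def2-SVP. The calculation finds a barrier of 11.0 kcal/mol in electronic energy above the separated molecules at B3LYP-D3(BJ)/def2-SVP in the gas phase. The step as a whole comes with a -69.4 kcal/mol reaction energy in electronic energy between the separate, relaxed molecules of the two sides at B3LYP-D3(BJ)/def2-SVP in the gas phase. A first single point yields a barrier of 9.9 kcal/mol in electronic energy above the separated molecules at B3LYP-D3(BJ)/6-31G(d)//B3LYP-D3(BJ)/def2-SVP in the gas phase. For the whole step it gives a -69.6 kcal/mol reaction energy in electronic energy between the separate, relaxed molecules of the two sides at B3LYP-D3(BJ)/6-31G(d)//B3LYP-D3(BJ)/def2-SVP in the gas phase. Set against B3LYP-D3(BJ)/def2-SVP, B3LYP-D3(BJ)/6-31G(d)//B3LYP-D3(BJ)/def2-SVP lowers the barrier, counted from the separated molecules, by 1.1 kcal/mol; both barriers are in electronic energy in the gas phase. Two other functionals remain, each with a basis set of its own. Next comes a barrier of 15.9 kcal/mol in electronic energy above the separated molecules at M06-2X/6-311+G(d,p)//B3LYP-D3(BJ)/def2-SVP in the gas phase. The step then carries a -65.4 kcal/mol reaction energy in electronic energy between the separate, relaxed molecules of the two sides at M06-2X/6-311+G(d,p)//B3LYP-D3(BJ)/def2-SVP in the gas phase. Set against B3LYP-D3(BJ)/def2-SVP, M06-2X/6-311+G(d,p)//B3LYP-D3(BJ)/def2-SVP raises the barrier, counted from the separated molecules, by 4.9 kcal/mol; both barriers are in electronic energy in the gas phase. The last level of the series brings a barrier of 17.4 kcal/mol in electronic energy above the separated molecules at ωB97M-V/def2-TZVP//B3LYP-D3(BJ)/def2-SVP in the gas phase. Its value for the whole step is a -66.6 kcal/mol reaction energy in electronic energy between the separate, relaxed molecules of the two sides at ωB97M-V/def2-TZVP//B3LYP-D3(BJ)/def2-SVP in the gas phase. Set against B3LYP-D3(BJ)/def2-SVP, ωB97M-V/def2-TZVP//B3LYP-D3(BJ)/def2-SVP raises the barrier, counted from the separated molecules, by 6.4 kcal/mol; both barriers are in electronic energy in the gas phase.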